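We begin with the ring of reacting atoms at the saddle point of `[CH2:6]=[S+:4][O-:9].C[C:3]#[C:7]c1cccc([N+](=O)[O-])c1>>C[C:3]1=[C:7](c2cccc([N+](=O)[O-])c2)[O:9][S:4][CH2:6]1`: five atoms, namely C6, S4, O9, C7 and C3. As drawn, from left to right, this step is a 1,3-dipolar cycloaddition of a sulfine (a thiocarbonyl oxide) to an alkyne. Let us read the two sides on the board. On the left, C6 is a methylene carbon doubly bonded to S4, S4 carries a formal plus charge, and O9 on S4 carries a formal minus charge. The partner has the triple bond C3-C7, with a methyl group on C3 and a meta-nitrophenyl ring on C7. On the right, both formal charges are gone and we see a five-membered ring of C3, C7, O9, S4 and C6. Two bonds form, C6-C3 and O9-C7. C6-S4 drops to a single bond, and C3-C7 is drawn as a double bond in the product.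

How high does the saddle point stand above the two separated molecules, and how much energy lies between the two sides? We need a convention before any number. The level is B3LYP-D3(BJ)/def2-SVP in the gas phase and the energies are given in electronic energy, unless something else is named; a barrier is counted from the separated molecules. The saddle point and the minima on both sides are optimised at B3LYP-D3(BJ)/def2-SVP, and every other level we look at today is a single point on those structures. The calculation gives a barrier in electronic energy above the separated molecules at B3LYP-D3(BJ)/def2-SVP in the gas phase that comes to 12.4 kcal/mol. For the two ends of the step we write down a reaction energy of -61.8 kcal/mol in electronic energy between the separate, relaxed molecules of the two sides at B3LYP-D3(BJ)/def2-SVP in the gas phase.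

What does each of the other levels give for the barrier and for the two ends? We take them one after another. The first single point brings a barrier in electronic energy above the separated molecules at B3LYP/6-31G(d)//B3LYP-D3(BJ)/def2-SVP in the gas phase that comes to 19.2 kcal/mol. Beside it we write a reaction energy of -53.3 kcal/mol in electronic energy between the separate, relaxed molecules of the two sides at B3LYP/6-31G(d)//B3LYP-D3(BJ)/def2-SVP in the gas phase. Put as a shift, going from B3LYP-D3(BJ)/def2-SVP to B3LYP/6-31G(d)//B3LYP-D3(BJ)/def2-SVP, in electronic energy in the gas phase, raises the barrier, counted from the separated molecules, by 6.8 kcal/mol.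

Next we swap the basis set alone. Now the board carries a barrier in electronic energy above the separated molecules at B3LYP/def2-SVP//B3LYP-D3(BJ)/def2-SVP in the gas phase that comes to 19.6 kcal/mol. The two ends stand at a reaction energy of -54.1 kcal/mol in electronic energy between the separate, relaxed molecules of the two sides at B3LYP/def2-SVP//B3LYP-D3(BJ)/def2-SVP in the gas phase. As a shift, going from B3LYP-D3(BJ)/def2-SVP to B3LYP/def2-SVP//B3LYP-D3(BJ)/def2-SVP, in electronic energy in the gas phase, raises the barrier, counted from the separated molecules, by 7.2 kcal/mol.

Now we swap the functional and keep that basis set. This single point brings a barrier in electronic energy above the separated molecules at ωB97X-D/def2-SVP//B3LYP-D3(BJ)/def2-SVP in the gas phase that comes to 18.4 kcal/mol. Under it goes a reaction energy of -66.0 kcal/mol in electronic energy between the separate, relaxed molecules of the two sides at ωB97X-D/def2-SVP//B3LYP-D3(BJ)/def2-SVP in the gas phase. As a shift, going from B3LYP-D3(BJ)/def2-SVP to ωB97X-D/def2-SVP//B3LYP-D3(BJ)/def2-SVP, in electronic energy in the gas phase, raises the barrier, counted from the separated molecules, by 5.9 kcal/mol.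

Finally we keep that functional and swap the basis set again. The last line on the board has a barrier in electronic energy above the separated molecules at ωB97X-D/def2-TZVP//B3LYP-D3(BJ)/def2-SVP in the gas phase that comes to 24.4 kcal/mol. With it stands a reaction energy of -47.3 kcal/mol in electronic energy between the separate, relaxed molecules of the two sides at ωB97X-D/def2-TZVP//B3LYP-D3(BJ)/def2-SVP in the gas phase. As a shift, going from B3LYP-D3(BJ)/def2-SVP to ωB97X-D/def2-TZVP//B3LYP-D3(BJ)/def2-SVP, in electronic energy in the gas phase, raises the barrier, counted from the separated molecules, by 12.0 kcal/mol.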